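The bonds to be made and broken are read from the reaction as drawn: `C[N-:5][N+:3]#[C:8]C(F)(F)F.N#CC[CH:7]=[CH2:4]>>C[N:5]1[N:3]=[C:8](C(F)(F)F)[CH2:4][C@H:7]1CC#N`. The step drawn here, read from left to right, is a 1,3-dipolar cycloaddition of a nitrile imine to an alkene. On the product side C8-C4 and N5-C7 are new, and each of these two bonds joins an end of the nitrile imine to an end of the alkene. No atom leaves its partner in this step: C8-N3, a triple bond in the nitrile imine `C[N-:5][N+:3]#[C:8]C(F)(F)F`, stands as a double bond in the product, and C4-C7, the double bond of the alkene `N#CC[CH:7]=[CH2:4]`, drops to a single bond. In the nitrile imine, N5 carries a methyl group and the formal negative charge, N3 carries the formal positive charge, and C8 carries a trifluoromethyl group. In the alkene, C4 is the methylene end, and C7 bears one hydrogen and a cyanomethyl group. The product `C[N:5]1[N:3]=[C:8](C(F)(F)F)[CH2:4][C@H:7]1CC#N` is a molecule with no formal charges and a five-membered ring made up of two nitrogens and three carbons. In that ring C4 is a methylene group between C8 and C7, and C7 is a stereocentre, drawn with one configuration. Reaction energies are differences between the separate, relaxed molecules of the two sides; the comparison is of electronic energies in the gas phase; the geometries come from B3LYP-D3(BJ)/def2-SVP and stay the same at both levels. This step's reaction energy reads -63.7 kcal/mol at B3LYP/def2-SVP and -70.8 kcal/mol at B3LYP-D3(BJ)/def2-SVP; the shift is -7.1 kcal/mol. In this class, with 323 steps counted, the same change of level shifts the reaction energy by -7.1 kcal/mol in the median, by -9.2 kcal/mol to -5.6 kcal/mol in eight of ten; among those counted, this step lies inside that span. For a further step in this class, take 7.1 kcal/mol off the value at B3LYP/def2-SVP, and the result estimates that step's reaction energy at B3LYP-D3(BJ)/def2-SVP; 2.1 kcal/mol is the margin (how far that span reaches from its median); such a margin covers the move from one level to the other and says nothing of the error left at the second. On this step -63.7 kcal/mol less 7.1 kcal/mol gives -70.8 kcal/mol, which is the value computed at B3LYP-D3(BJ)/def2-SVP to the tenth.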